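In `C[C:5]#[N+:8][O-:7].C/[CH:4]=[N:1]/c1ccc(Cl)cc1>>C[C:5]1=[N:8][O:7][C@H:4](C)[N:1]1c1ccc(Cl)cc1`, a methyl group sits on C5, the carbon of the nitrile oxide, and C4, the imine carbon, carries a methyl group and a hydrogen, while N1, the imine nitrogen, carries a para-chlorophenyl group. As drawn, from left to right, this step is a 1,3-dipolar cycloaddition of a nitrile oxide to an imine. The nitrile oxide is an unbranched chain of C5, N8 and O7, drawn with a triple bond C5-N8, a positive charge on N8 and a negative charge on O7. The imine offers the double bond N1-C4. C5-N1 forms between the nitrile oxide carbon and the imine nitrogen, and O7-C4 forms between the oxygen and the imine carbon. C5-N8 drops to a double bond and N1-C4 drops to a single bond. The product is an uncharged five-membered ring of C5, N8, O7, C4 and N1. In it C4 is a stereocentre, bonded to O7, N1, a methyl group and a hydrogen. One level serves throughout, B3LYP-D3(BJ)/def2-SVP, and the energies are electronic; each barrier stands above the separated molecules; no structure was relaxed in a solvent model: each such model acts on the gas-phase geometries as they are. The barrier of this step is 5.6 kcal/mol in the gas phase, 8.8 kcal/mol in a conductor-like polarizable continuum model of acetonitrile, a shift of +3.2 kcal/mol with the change of medium. Across the 73 steps counted in this class, the shift of the barrier has +2.2 kcal/mol as its median and +0.6 kcal/mol to +3.2 kcal/mol as the span of eight in ten; this step belongs to those counted and lies at the upper edge of that span. Turning to a further step of this class, the class's rule gives that step's barrier in the conductor-like model of acetonitrile as the one in the gas phase plus 2.2 kcal/mol; the margin that goes with the estimate is 1.6 kcal/mol, the span's greatest distance from the median; no error of a continuum model is in that margin, only the spread of the shift; more than half of the median shift is margin here (1.6 kcal/mol of 2.2 kcal/mol): the direction carries to a further step, the size much less so. With this step's own numbers the rule reads 5.6 kcal/mol plus 2.2 kcal/mol, or 7.8 kcal/mol, and the calculation in the conductor-like model of acetonitrile has 8.8 kcal/mol, a distance of 1.0 kcal/mol, inside the margin; had nothing been added, 3.2 kcal/mol would lie between the two.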